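Study note on one ring closure. What the forecaster could see: the structures, the bonds that change, the level, the medium. What it could not see: any number of the calculation.

The reaction as drawn is `C[C:5](C)=[C:6](N)/[C:8](C)=[C:9](\C)O>>C[C:5]1(C)[C:6](N)=[C:8](C)[C:9]1(C)O`. Reading the drawing, the reacting chain runs C5, C6, C8, C9. C5 carries two methyl groups, C6 an amino group, C8 a methyl group, and C9 a methyl group and a hydroxyl group. On the left, C6-C5 and C9-C8 are drawn as double bonds, with C6-C8 single between them. On the right, C9-C5 forms and closes a four-membered ring, C6-C5 and C9-C8 drop to single bonds, and C6-C8 rises to a double bond.

The forecaster reasoned that closing a diene into a four-membered ring should be costly because two conjugated pi bonds would give way to one pi bond and one new sigma bond. It thought the bond between C5 and C9 would add to the cost because both carbons would end up fully substituted. The forecaster argued that the amino group and the hydroxyl group would stabilize the open diene more than the ring. It assumed that the two methyl groups on C5 would take back only a small part of that penalty. The forecaster concluded that all of this should push the barrier up, and it guessed a number for it. The forecaster reasoned that a step that costs energy should reach a saddle point resembling the ring, so it judged that the transition state would be late. It expected the two termini to stand inside nonbonded contact by then, and it guessed a value for the C9-C5 distance as well.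

Now the calculation itself. The level is ωB97M-V/def2-TZVP//B3LYP-D3(BJ)/def2-SVP in the gas phase and the energies are given in electronic energy, unless something else is named; a barrier is counted from the minimum at the reactant end of the path. The path has a single stage.

Next, the height of the climb. The calculation gives a barrier of 36.9 kcal/mol in electronic energy above the minimum at the reactant end of the path at ωB97M-V/def2-TZVP//B3LYP-D3(BJ)/def2-SVP in the gas phase. The blind forecast of 41.0 kcal/mol for the barrier in electronic energy above the minimum at the reactant end of the path at ωB97M-V/def2-TZVP//B3LYP-D3(BJ)/def2-SVP in the gas phase lies 4.1 kcal/mol over the calculated value. The energy balance of the whole step comes out as a reaction energy of 3.0 kcal/mol in electronic energy between the minima at the two ends of the path at ωB97M-V/def2-TZVP//B3LYP-D3(BJ)/def2-SVP in the gas phase.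

Then the new bond. The optimised geometry has C9-C5 measuring 2.25 Å at the transition state. The forecast of 2.15 Å for C9-C5 is 0.10 Å shorter than the calculated value and counts as a hit. For comparison, the path closes with C9-C5 measuring 1.61 Å at the product end of the path.

The bond orders are of Wiberg's kind, in the IAO basis and the charges are IAO charges, at B3LYP-D3(BJ)/def2-SVP. On the charge side, the two termini show C5 with a charge of -0.06 e at the reactant end of the path, next to C5 with a charge of -0.06 e at the transition state. The other terminus has C9 with a charge of 0.22 e at the reactant end of the path, next to C9 with a charge of 0.25 e at the transition state.

Last, the bonds themselves. The new bond shows a C9-C5 bond order of 0.42, and C9-C5 has covered 44% of the way to its product bond order. Along the chain stand a C6-C5 bond order of 1.25, a C6-C8 bond order of 1.43 and a C9-C8 bond order of 1.26. The blind forecast that the transition state would be late does not hold: the saddle point is central.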